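Two new bonds are demanded by `CC[C:2](/[CH:3]=[CH:8]\C)=[O:9].C[CH:7]=[CH2:1]>>CC[C:2]1=[CH:3][C@H:8](C)[CH2:1][C@@H:7](C)[O:9]1`: C8-C1 and O9-C7.

As drawn, from left to right, this step is a hetero-Diels-Alder reaction of a heterodiene with an alkene.

Read the atoms themselves. In the ketone `C/[CH:8]=[CH:3]\[C:2](=[O:9])CC`, C2 carries the ethyl group and a double bond to O9, and C3 is joined by a double bond to C8, which bears a methyl group. In `[CH2:1]=[CH:7]C`, C7 bears a methyl group and a double bond to the methylene end C1. The product `CC[C:2]1=[CH:3][C@H:8](C)[CH2:1][C@@H:7](C)[O:9]1` holds a six-membered ring of O9, C2, C3, C8, C1 and C7. So C8 and C7 each carry a methyl group in that ring, with C1 between them, and O9 stands between C2 and C7. C2 keeps the ethyl group. C2-O9 drops to a single bond, C8-C3 drops to a single bond, C1-C7 drops to a single bond, and C3-C2 rises to a double bond.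

Drawn lines give no distances and no energies, so each must be asked of the calculation. Every number needs its terms. The level is B3LYP-D3(BJ)/def2-SVP in the gas phase, the energies are given in electronic energy and a barrier is counted from the complex of the two partners, unless something else is named. Throughout, by bond order is meant the Wiberg bond order in the IAO basis.

How far apart do C8 and C1 stand, and O9 and C7? Once 4% of the stretch of the path in which the bonds change lies behind, the electronic energy at B3LYP-D3(BJ)/def2-SVP in the gas phase has come to 15.8 kcal/mol above the complex of the two partners; C8-C1 measures 2.54 Å (bond order 0.07), O9-C7 measures 2.54 Å (0.05).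

C8 and O9 are the atoms to watch, each with its own partner: C1 for C8, C7 for O9. Where on that stretch does the transition state lie? The transition state lies at 44% of the stretch of the path in which the bonds change.

In the calculation the transition state is endo, its ring of six atoms running through C8, C1, C7, O9, C2 and C3, with the methyl group on C7 as the reference group. How high does it stand, and what does a second level of theory say? The climb to it comes out as a barrier of 27.4 kcal/mol above the complex of the two partners, in electronic energy at B3LYP-D3(BJ)/def2-SVP in the gas phase. Beside it stands a barrier of 32.0 kcal/mol above the complex of the two partners, in electronic energy at ωB97M-V/def2-TZVP//B3LYP-D3(BJ)/def2-SVP in the gas phase.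

Is that transition state early or late, by the bonds themselves? Early or late is judged here by the bond orders: on average the two forming bonds have come 38% of their way at the transition state (early under 40%, late over 60%), which makes it early; the place on the way, in per cent of the stretch, is a second measure. The path has a single stage.

And what have C8-C1 and O9-C7 become further along the stretch? Once 50% of the stretch of the path in which the bonds change lies behind, the electronic energy at B3LYP-D3(BJ)/def2-SVP in the gas phase has come to 26.5 kcal/mol above the complex of the two partners; C8-C1 measures 1.95 Å (bond order 0.59), O9-C7 measures 2.17 Å (0.34). At 50% of that stretch the path is not yet at its end: the energy there lies 51.2 kcal/mol above the minimum at the product end of the path. The calculation arrives at a reaction energy that comes to -24.7 kcal/mol between the minima at the two ends of the path, in electronic energy at B3LYP-D3(BJ)/def2-SVP in the gas phase.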